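How high is the barrier when this ring turns about its bond? Before you answer, look at the drawing.

`c1(C)ccc(Nc2n[n:5][c:6](-[c:7]3[cH:9]ccc[c:2]3[Cl:3])[c:4]3[cH:8]cccc23)cc1`

You see a benzene ring joined through C7 to C6 of a fused ring system that holds two adjacent nitrogens in one of its rings, and a methylphenyl amino group sits on the far side of that system. The moving part is the bond C7-C6, and everything you need to read lies on either side of it. The motion is a rotation around the bond that joins two aromatic rings, by way of the flat form. What flanks the bond? Around C7-C6, C4 belongs to a fused ring, N5 is bare, C2 bears a chlorine and C9 bears a hydrogen. And where do the numbers in this account come from? Both energies and geometries were computed with OrbMol v2 (a neural network potential).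

A forecaster studied the drawing alone and reasoned from its atoms. The forecaster saw that N5, a bare ring nitrogen, left one side of the bond roomy, while H8 on the neighbouring ring projected into the space beside C4. The rings were judged to start far from coplanar, pushed apart by that hydrogen and further by the chlorine on C2, yet held short of a right angle by the open nitrogen side. For the passage through the plane, the forecaster pictured two contacts building at once: H9 driven into H8, as in a phenylnaphthalene, and the chlorine pressed against N5, with the lone pairs of both atoms repelling each other. Splaying of the bond angles at C6 and C7 and a slight buckling of the rings were credited with relieving part of that cost. The amino group on the far side was dismissed as having negligible influence, and the forecaster settled on a moderate barrier and a wide twist at the start.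

Now take the calculation, and begin with the energy. Gas-phase electronic energy is meant, counted from the first minimum. The path from start to end contains a climb of 19.5 kcal/mol to the saddle point. The path was followed from one initial conformer. The guess of 13.0 kcal/mol for the barrier ended up 6.5 kcal/mol too low. How do the two ends compare? End minus start is 0.0 kcal/mol, too little to call one the lower.

Next, follow the geometry, and keep your eye on the two rings. The angle between the two ring planes goes from about 65° before the turn to 12° in the transition structure and to about 65° after the turn. The guess of 72° for the twist at the start was about 7° too wide. Which atoms meet on the way through? At the saddle point C2 faces N5 and C9 faces C4. The torsion angle C2-C7-C6-C4 is 166° at the saddle point. What do the contacts read? At the transition state, where C2 meets N5, Cl3···N5 is down to 2.77 Å. Where C9 passes C4, the nearest approach is H9···H8 at 1.66 Å. And what does the frame around the bond do? The angle C7-C6-C4 reads 128° at the saddle, against 121° before the turn and 121° after the turn. C7-C6 stands at 1.50 Å at the transition state, against 1.49 Å before the turn and 1.49 Å after the turn.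

What stands behind these energies? The potential approximates ωB97M-V in def2-TZVPD. Is there another route through the plane? The passage with C2 facing C4 was not computed.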